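In `O[CH3:8].N[NH:6][CH:7]=O>>O=[CH:7][CH2:8]O.N[NH2:6]`, a hydroxyl group sits on the reacting carbon C8, a doubly bonded oxygen sits on the reacting carbon C7, and an amino group sits on the reacting nitrogen N6. In this step, as in every member of its class, a carbon-carbon bond forms, a hydrogen-nitrogen bond forms, a carbon-hydrogen bond breaks and a carbon-nitrogen bond breaks; the members are steps that start from two molecules, all from a public data set and recomputed here. The sorting looks at the changing bonds and at which of them share an atom, at nothing beyond in the molecules; the members hold up to 10 non-hydrogen atoms. The reactant `[CH3:8]O` is methanol: its carbon C8 bears the hydroxyl oxygen and three hydrogens, one of them H8. The reactant `N[NH:6][CH:7]=O` is formohydrazide: its formyl carbon C7 is bonded to the carbonyl oxygen, to one hydrogen and to N6, and N6 bears one hydrogen and the terminal amino group. Both reactants are open-chain, and no formal charge is drawn on any atom. Each reactant supplies two reacting atoms: C8 and H8 come from methanol, C7 and N6 from formohydrazide. C8-H8 breaks and N6-C7 breaks; C8-C7 forms and H8-N6 forms. At the saddle point the reacting atoms make a ring of four atoms: C8, H8, N6 and C7. C8-C7 is the new bond in glycolaldehyde, `O=[CH:7][CH2:8]O`, where C8 now bears the formyl carbon C7 in place of H8. H8-N6 is the new bond in hydrazine, `N[NH2:6]`, where N6 now bears two hydrogens beside the amino group. Barriers from the separated molecules, in electronic energy, in the gas phase, on geometries optimised at B3LYP-D3(BJ)/def2-SVP. From M06-2X/def2-TZVP to ωB97M-V/def2-TZVP this step's barrier goes from 72.7 kcal/mol to 73.3 kcal/mol: by +0.6 kcal/mol. Among the 130 steps of its class computed alike the median move is 0.0 kcal/mol; between -0.9 kcal/mol and +0.5 kcal/mol lie eight of ten: this step lies over the upper end of that span. The class's median move is small, 0.0 kcal/mol, so it is the allowance that counts; for a next step computed alike expect the barrier at ωB97M-V/def2-TZVP within 0.9 kcal/mol of its barrier at M06-2X/def2-TZVP plus the class's median: the sum lay that near in eight of ten or more of the steps counted. If nothing is added, this step's barrier at M06-2X/def2-TZVP is 0.6 kcal/mol off the one at ωB97M-V/def2-TZVP; once the median is added the distance is 0.6 kcal/mol (the sum: 72.7 kcal/mol): within the allowance; the allowance is the longer of the span's two sides from the median, so a step beyond the end nearer the median can still lie within the allowance. This step is one of the 130 steps counted.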